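Question: which bonds change in the step `N[O:9][C:8](N)=O.C[C:4](C)=[CH2:6]>>C[C:4](C)([O:9]N)[CH2:6][C:8](N)=O`, and how far is its barrier corrected?

At the saddle point the reacting atoms C4, C6, C8 and O9 form a ring of four atoms. What changes in this step is this: a carbon-carbon bond forms, a carbon-oxygen bond forms, a carbon-oxygen bond breaks and a carbon-carbon double bond becomes a single bond; the class of this step holds steps that start from two molecules, taken from a public data set and computed anew, that share one pattern of such changes with it. In the steps of one class the same bonds change and the same ones share an atom; the members have at most 10 non-hydrogen atoms.

One partner, `N[O:9][C:8](N)=O`, is a carbamate: the carbonyl carbon C8 bears a doubly bonded oxygen, an amino group and the single-bonded oxygen O9, and O9 in turn bears a second amino group through a nitrogen-oxygen bond. The other partner, `C[C:4](C)=[CH2:6]`, is isobutene: C4 bears two methyl groups, and C6 is the methylene end of the double bond C4-C6. As drawn, the two alkene carbons enter between C8 and O9, and each takes up one fragment of the carbamate. C6 receives the carbonyl carbon: C6-C8 forms. C4 receives the oxygen: the new bond C4-O9 appears while C8-O9 breaks. C4-C6 drops to a single bond. The product `C[C:4](C)([CH2:6][C:8](N)=O)[O:9]N` is an open chain with a primary amide at C8, joined through the methylene C6 to C4. C4 is now a saturated carbon bearing two methyl groups and O9, and O9 links it to the amino group.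

The two barriers told here count from the separated molecules; in this class two molecules meet at the saddle point; all at B3LYP-D3(BJ)/def2-SVP, geometries and harmonic frequencies too, as ideal gases at 298.15 K and 1 atm each. To reach a free energy of activation the electronic barrier is corrected for zero-point energy, for thermal enthalpy and, through minus the temperature times its change, for entropy. This step's barrier goes from 45.1 kcal/mol in electronic energy to 59.3 kcal/mol in free energy: by +14.2 kcal/mol. Taken alone the entropy term amounts to +14.5 kcal/mol; joining two freely moving molecules into one unit at the saddle point trades translation and rotation for vibration. Over 170 counted steps of the class: a median correction of +12.6 kcal/mol, +9.8 kcal/mol to +14.2 kcal/mol for four in five; this step's correction lies at the upper end of that range. An estimate for a further step of the class: its electronic barrier and 12.6 kcal/mol on top, give or take 2.8 kcal/mol; at least four counted steps in five bear that out. Here: 57.7 kcal/mol by the sum, 59.3 kcal/mol by the calculation: 1.6 kcal/mol apart, inside the margin.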